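Student: How close can somebody come to the transition state of this ring closure from the drawings alone, and how high does the barrier stand?

Begin with what the forecaster could see, and what not. It had the drawn structures, the list of bonds that change, the level and the medium. It had no number of the calculation. The reaction is `C[C:4]#[N+:3][O-:6].CC(=O)/[CH:7]=[CH:9]/N(C)C>>CC(=O)[C@@H:7]1[O:6][N:3]=[C:4](C)[C@H:9]1N(C)C`, and partner A is `C[C:4]#[N+:3][O-:6]`, which bears N3, C4 and O6, and partner B is `CC(=O)/[CH:7]=[CH:9]/N(C)C`, which bears C7 and C9. Read from the drawings, C4-C9 forms and O6-C7 forms, and the product holds a ring of five atoms: O6, N3, C4, C9 and C7. On partner B the dimethylamino group stands on C9 and the acetyl group on C7. On partner A the formal negative charge sits on O6 and the formal positive charge on N3.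

Now the reasoning. The forecaster pictured partner B as a push-pull alkene. It reasoned that the amino group would push charge toward C7 and that C9 would be left somewhat positive. The forecaster thought of C4 as the electrophilic end of partner A and of O6 as its nucleophilic end. The given pairing would then join like with like at both new bonds. The forecaster concluded that charge transfer would give scant help, so the barrier should exceed that of an ordinary alkene. It reasoned that part of the conjugation in partner B would have to be given up, and that joining two molecules into one would add an entropy cost to the free energy. With nothing to pull one bond on, the two new bonds should stand at moderately long distances, and the carbon-carbon contact was expected to be the shorter by a small margin. From such lengths the forecaster inferred that bonding would be roughly midway, and it guessed a central transition state.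

Then the calculation, starting with geometry. At the saddle point the reacting atoms form a ring of five atoms, with the acetyl carbonyl group s-cis to the C7-C9 double bond, and the optimised structure has a C4-C9 distance of 2.03 Å at the transition state. The forecast of 2.18 Å for C4-C9 is 0.15 Å longer than the calculated value and counts as a hit. The carbon-oxygen contact comes next, with an O6-C7 distance of 2.30 Å. For this second length, the forecast of 2.24 Å for O6-C7 is 0.06 Å shorter than the calculated value and counts as a hit.

How far have the two bonds come by then? A convention is needed here: bond orders are Wiberg bond orders in the IAO basis and charges are IAO charges, at B3LYP-D3(BJ)/def2-SVP. By that measure C4-C9 has made 41% of its change in bond order at the transition state, while O6-C7 has made 24% of its change in bond order. Computed over both, on average the two forming bonds stand at 33% of their change in bond order. On the place of the saddle point along the path: the blind forecast that the transition state would be central does not hold: this is an early transition state.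

What remains is the height. One convention covers the energies: unless something else is named, an energy here is a free energy (harmonic, 1 atm) at ωB97M-V/def2-TZVP on geometries from B3LYP-D3(BJ)/def2-SVP in the gas phase, and a barrier is counted from the separated molecules. What the deformation costs is told partner by partner: the electronic distortion energy of partner A at B3LYP-D3(BJ)/def2-SVP in the gas phase, 25.1 kcal/mol, is larger than that of partner B, 10.2 kcal/mol. Against this stands an electronic interaction energy of -20.4 kcal/mol between the two distorted partners at the transition state at B3LYP-D3(BJ)/def2-SVP in the gas phase. The climb itself comes out as a barrier of 32.2 kcal/mol in free energy (harmonic, 1 atm) above the separated molecules at ωB97M-V/def2-TZVP//B3LYP-D3(BJ)/def2-SVP in the gas phase. Set against that figure, the blind forecast of 27.0 kcal/mol for the barrier in free energy (harmonic, 1 atm) above the separated molecules at ωB97M-V/def2-TZVP//B3LYP-D3(BJ)/def2-SVP in the gas phase lies 5.2 kcal/mol under the calculated value.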